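`c1cc([C@@H:3]2[CH:5]=[CH:1][CH2:6][N:2]=[N:8]2)co1>>c1cc(/[CH:3]=[CH:5]\[CH:1]=[CH2:6])co1.[N:8]#[N:2]`

`C[C@H:3]1[CH:5]=[CH:1][CH2:6][N:2]=[N:8]1>>C/[CH:3]=[CH:5]\[CH:1]=[CH2:6].[N:2]#[N:8]`

One class holds both reactions shown: taken from left to right as drawn, either one is a retro-Diels-Alder loss of dinitrogen from a 3,6-dihydropyridazine to a diene.

A single group separates the two structures: the 3-furyl member bears a 3-furyl group on C3, and the methyl member bears a methyl group on that same carbon. The left-hand side of each reaction holds one molecule, a six-membered ring. Around that ring run C3, C5, C1, C6, N2 and N8. The right-hand side holds two molecules: an open chain of four carbons in the sequence C3, C5, C1, C6, and dinitrogen, made up of N2 and N8. In both reactions, C3-N8 and C6-N2 are gone from the right-hand side. C3-C5 rises to a double bond, and C1-C6 rises to a double bond as well. C5-C1 drops to a single bond. N2-N8 rises from a double to a triple bond. On the left-hand side the changed group stands on C3, the ring carbon between N8 and C5, which is an atom whose bonds change. On the right-hand side it stands on C3 still, now one end of the diene, with C6 at the opposite end. In the 3-furyl member, a ring carbon of the furan carries the bond to C3.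

The four numbers rest on the structures optimised at B3LYP-D3(BJ)/def2-SVP, on which the harmonic frequencies are computed at the same level; one definition serves both members: right-hand side less left-hand side, taken between the separate, relaxed molecules of the two sides; which member has the lower, that is the more negative, reaction energy is said only for differences above 1.0 kcal/mol; only the kind of energy changes; level and medium stay B3LYP-D3(BJ)/def2-SVP and the gas phase; free energy is meant at 298.15 K, with each molecule as an ideal gas at 1 atm; one molecule ends as two in both reactions: translation and rotation are gained at the cost of vibration, a gain of entropy that the free energy counts and the electronic energy does not.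

The 3-furyl member has a reaction energy of -36.5 kcal/mol in electronic energy, the methyl member one of -33.0 kcal/mol; the 3-furyl member's reaction energy is the lower of the two, by 3.5 kcal/mol.

Taken in free energy, the reaction energy is -51.3 kcal/mol in the 3-furyl member's case and -48.4 kcal/mol in the methyl member's; the two differ by 2.9 kcal/mol, with the 3-furyl member the lower.

Run the methyl member's reaction forwards and the 3-furyl member's backwards, on paper: the energy of that exchange is the methyl member's reaction energy less the 3-furyl member's.

The 3-furyl member's reaction energy shifts by -14.8 kcal/mol between electronic energy and free energy; the methyl member's shifts by -15.4 kcal/mol; with its sign, the difference is +3.5 kcal/mol before and +2.9 kcal/mol after the change, 0.6 kcal/mol apart.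

For this class the count runs over 315 pairs, which draw on 253 reactions: a pair's difference changes by a median of 0.4 kcal/mol, against 14.8 kcal/mol for a reaction energy alone, both as sizes; in eight pairs out of ten the change is 0.8 kcal/mol or less; a lower member is named in electronic energy in 240 pairs; in free energy that member stays lower in 216, gives way in none, and the call is too close in 24; this pair was itself counted.

For a pair of the class that was not counted, the difference in electronic energy is kept as the estimate in free energy, with 0.8 kcal/mol either way covering eight cases out of ten; the lower member stays the lower in 216 of 240 pairs that can be ranked; one reaction energy alone shifts by 14.8 kcal/mol in the median, at least double the 0.4 kcal/mol of a difference; whether the harmonic treatment is right in itself, these counts do not say.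

In this pair the difference changes by 0.6 kcal/mol, within the rule's 0.8 kcal/mol; the 3-furyl member stays the lower member, in electronic energy and in free energy.

How often such an estimate holds was counted on some computed cases of the class; for further cases it may hold less often.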